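In `O=c1o[c:7](C(F)(F)F)[cH:1][cH:5][cH:3]1.CO[C:9]#[C:6]C>>CO[C:9]1=[C:6](C)[C@:7]2(C(F)(F)F)OC(=O)[C@H:3]1[CH:5]=[CH:1]2` the bonds to be made are C3-C9 and C7-C6, and every other change lies within bonds that are already there.

As drawn, from left to right, this step is a Diels-Alder reaction of a 2-pyrone with an alkyne.

What are the two molecules? The pyrone `O=c1[cH:3][cH:5][cH:1][c:7](C(F)(F)F)o1` is a six-membered ring of five carbons and one oxygen, with a carbonyl group on the carbon beside the ring oxygen. Going round from the ring oxygen, the ring runs through C7, C1, C5 and C3 to the carbonyl carbon. The alkyne `C[C:6]#[C:9]OC` has its triple bond between C9 and C6.

What stands at the reacting atoms? On the pyrone, C7 carries the trifluoromethyl group and is bonded to the ring oxygen. C3 carries a hydrogen and is bonded to the carbonyl carbon. C1 and C5, each with a hydrogen, lie between these two reacting carbons. On the alkyne, C9 carries the methoxy group and C6 the methyl group.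

Which atoms meet? C3-C9 joins the carbon beside the carbonyl group to the carbon with the methoxy group. C7-C6 joins the carbon with the trifluoromethyl group to the carbon with the methyl group.

What becomes of the bonds already present? Written with localised bonds, the pyrone has double bonds at C1-C7 and C3-C5 and a single bond at C5-C1. C1-C7 drops to a single bond, C3-C5 drops to a single bond, and C5-C1 rises to a double bond. C9-C6, a triple bond in the alkyne, is a double bond in the product. Nothing has to break: the ring oxygen stays on C7, and the carbonyl carbon stays on C3.

What does the product look like? In `CO[C:9]1=[C:6](C)[C@@:7]2(C(F)(F)F)[CH:1]=[CH:5][C@@H:3]1C(=O)O2`, C3 and C7 are linked by three bridges of two atoms each: C9 and C6, then C5 and C1, then the carbonyl carbon and the ring oxygen. The last of these bridges keeps the lactone of the pyrone. C3, C9, C6, C7, C1 and C5 make up a new six-membered ring of carbons. C7 now bears the trifluoromethyl group, the ring oxygen, C1 and C6, while C3 bears its hydrogen, the carbonyl carbon, C5 and C9.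

At B3LYP-D3(BJ)/def2-SVP in the gas phase: electronic energies, counted from the complex of the two partners; a bond's progress is the share made of its change in Wiberg bond order between the path's two ends. The step has a barrier of 28.4 kcal/mol and a reaction energy of -34.2 kcal/mol. At the saddle point C3-C9 measures 2.38 Å (bond order 0.24) and C7-C6 measures 2.19 Å (bond order 0.37).

At the saddle point the two forming bonds have come 32% of their way on the mean; its class, 234 steps computed alike, has a median of 33%, with eight of ten from 31% to 35%: this step lies at the lower edge of that span, within a point of its end. Halved at the median of their reaction energies, -32.0 kcal/mol, these steps show a median of 32% at the saddle points of the more downhill half and of 34% in the other half: in this class the bonds have come less far at the saddle points of the more downhill steps; this step is of the more downhill half. Beside two other classes computed alike, from the most downhill on, each with its median reaction energy and the median of how far the bonds have come at its saddle points: a hydride shift from boron to carbon in the Lewis adduct of a borane and a carbonyl compound, 186 steps: -37.5 kcal/mol, 10%; this step's class, 234 steps: -32.0 kcal/mol, 33%; an uncatalysed transfer of two hydrogens from an alcohol to a carbonyl group, 125 steps: +6.0 kcal/mol, 51%. On a next step of this step's class allow for 2 points to either side of the class's median: eight of ten or more of its steps lie within that; less far the more downhill that next step is.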